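We begin at the board with the groups, reading from the left-hand structure, `CC(C)(C)[C:8]#[N+:4][CH-:9][C:5](C)=[O:7]`. A tert-butyl group sits on C8, and C8 is joined to N4. C9, between N4 and C5, carries one hydrogen. C5 carries a methyl group and O7. The drawing puts a formal plus charge on N4 and a formal minus charge on C9.

Now we write out the whole step: `CC(C)(C)[C:8]#[N+:4][CH-:9][C:5](C)=[O:7]>>CC(C)(C)[c:8]1[o:7][c:5](C)[cH:9][n:4]1`. The step drawn here, read from left to right, is a ring closure of a C-acyl nitrile ylide to an oxazole.

Let us compare the two sides, atom by atom. C8 and O7 stand at the two ends of the chain C8, N4, C9, C5, O7, so joining them closes a ring. The product on the right has a ring of five atoms. C8-O7 forms, and we find nothing drawn as breaking. C5-O7 drops to a single bond, and C9-C5 rises to a double bond. C8-N4 is drawn as a triple bond on the left and as a ring bond on the right.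

That leaves us with several open questions. How close are C8 and O7 at the top of the pass? How far has the new bond come there? Do the neighbouring bonds still look like the left-hand drawing, or like the right-hand one? And where does the step end?

We take the distance to begin with. The optimised saddle point has C8-O7 at 2.55 Å at the transition state, set against C8-O7 at 1.36 Å at the product end of the path.

For progress we need a scale, and we fix it now: the charges are IAO charges and the bond orders are of Wiberg's kind, in the IAO basis, at B3LYP-D3(BJ)/def2-SVP. On that scale the new bond has a bond order of 0.16 for C8-O7 at the transition state, and C8-O7 stands at 9% of its change in bond order. This is an early transition state.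

What about the bonds around the forming one? Here the calculation shows a bond order of 1.21 for C9-C5 at the transition state, a bond order of 1.63 for C5-O7 and a bond order of 2.21 for C8-N4.

Which charges do the two closing atoms carry along the way? For the carbon end we set 0.06 e on C8 at the reactant end of the path beside 0.14 e on C8 at the transition state. For the oxygen end we set -0.48 e on O7 at the reactant end of the path beside -0.50 e on O7 at the transition state.

That brings us to the energies, and we state their convention: unless something else is named, an energy here is an electronic energy at ωB97M-V/def2-TZVP on geometries from B3LYP-D3(BJ)/def2-SVP in the gas phase, and a barrier is counted from the minimum at the reactant end of the path. How high is the pass? The climb comes out as a barrier of 0.3 kcal/mol in electronic energy above the minimum at the reactant end of the path at ωB97M-V/def2-TZVP//B3LYP-D3(BJ)/def2-SVP in the gas phase. For the whole step, the calculation gives a reaction energy in electronic energy between the minima at the two ends of the path at ωB97M-V/def2-TZVP//B3LYP-D3(BJ)/def2-SVP in the gas phase that comes to -48.0 kcal/mol.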